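How far along its path does the saddle point of this step lie, and how does that compare with the other steps of its class?

We begin at the reactant end of the path, before any bond has started to change. The reaction as drawn is `[CH:3]#[N+:9][NH-:8].CC[C:5](C(=O)OC)=[CH2:4]>>CC[C@@:5]1(C(=O)OC)[NH:8][N:9]=[CH:3][CH2:4]1`. As drawn, from left to right, this step is a 1,3-dipolar cycloaddition of a nitrile imine to an alkene.

Let us read the two molecules at that end, one at a time. The nitrile imine `[CH:3]#[N+:9][NH-:8]` is a chain of three heavy atoms. C3 is a terminal carbon carrying one hydrogen, and a triple bond ties it to N9. N9 carries the formal positive charge and has a single bond to N8. N8 carries the formal negative charge and one hydrogen. The alkene `CC[C:5](C(=O)OC)=[CH2:4]` has its double bond between C4 and C5. C4 is a methylene end with two hydrogens. C5 carries no hydrogen: it bears an ethyl group and a methyl ester group, the ester joined through its carbonyl carbon.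

Now look across to the product, `CC[C@@:5]1(C(=O)OC)[NH:8][N:9]=[CH:3][CH2:4]1`. Two new bonds are needed. C3-C4 forms, joining the terminal carbon of the nitrile imine to the methylene end of the alkene. N8-C5 forms, joining the nitrogen end of the nitrile imine to the substituted carbon of the alkene. No bond breaks outright. C4-C5 drops to a single bond. C3-N9 goes from a triple bond to a double bond. N9-N8 is drawn as a single bond on both sides. The product is a ring of five atoms: C3, C4, C5, N8 and N9. In that ring C3 keeps its hydrogen, C4 is a methylene group, N8 keeps its hydrogen, and C5 holds the ethyl group and the ester group.

Between the two ends lies the transition state, where the reacting atoms C3, N9, N8, C5 and C4 form a ring of five atoms, with the ester carbonyl group turned s-cis to the reacting C4-C5 double bond. Both substituents of this step sit on C5, the carbon that N8 bonds to. The other two reacting carbons, C3 and C4, bear hydrogen alone.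

At B3LYP-D3(BJ)/def2-SVP in the gas phase: electronic energies, counted from the complex of the two partners; a bond's progress is the share made of its change in Wiberg bond order between the path's two ends. 8.8 kcal/mol is the barrier, -53.5 kcal/mol the reaction energy. At the saddle point C3-C4 measures 2.25 Å (bond order 0.29) and N8-C5 measures 2.56 Å (bond order 0.16). There the two forming bonds have come 22% of their way on the mean; in its class, 273 steps computed alike, the median is 23% and eight of ten lie between 19% and 26%: this step lies inside that span. Halved at the median of their reaction energies, -56.0 kcal/mol, these steps show a median of 22% at the saddle points of the more downhill half and of 25% in the other half: in this class the bonds have come less far at the saddle points of the more downhill steps; this step is of the less downhill half. Three classes, computed alike and ordered by their median reaction energies, each with that median and, behind it, the median of how far the bonds have come at its saddle points: this step's own class, 273 steps: -56.0 kcal/mol, 23%; 195 steps of the kind a rearrangement of an isocyanide to a nitrile: -19.3 kcal/mol, 61%; 284 steps of the kind a four-electron ring opening of a 1-azetine: -6.2 kcal/mol, 46%. In this step's class the bonds have come within 4 points of the class's median in eight of ten or more of the steps: so much to allow for on a next step of the class; less far the more downhill that next step is.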